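`F[C:7]([CH:4]=[CH2:8])=[CH2:9].O=[N+]([O-])[CH:5]=[CH2:3]`

The bonds change within a ring of six atoms at the saddle point, made up of C8, C4, C7 and C9 of the diene `F[C:7]([CH:4]=[CH2:8])=[CH2:9]` and of C5 and C3 of its partner `O=[N+]([O-])[CH:5]=[CH2:3]`. The diene carries fluorine on C7, an inner carbon, and ends in the two methylene groups C8 and C9. The alkene carries the nitro group on C5, while C3 is a methylene end. Two bonds form, C8-C5 and C9-C3. In the same step C8-C4, C7-C9 and C5-C3 each drop to a single bond, and C4-C7 rises to a double bond. The product `O=[N+]([O-])[C@@H:5]1[CH2:8][CH:4]=[C:7](F)[CH2:9][CH2:3]1` is a cyclohexene in which the nitro-bearing C5 is joined to C8, and the fluorine-bearing C7 is joined through C9 to C3. The transition state found is the endo one.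

An energy needs a convention before it can be read: barriers are counted from the separated molecules; unless something else is named they are given in electronic energy, in the gas phase, at B3LYP-D3(BJ)/def2-SVP. That is also the level at which the saddle point and the minima on both sides were optimised; each of the other levels enters as a single-point energy on those structures. A barrier is always a barrier at some level. How high is this one at the geometry's own level? What does each of the three other levels do to it, in which direction and by how much?

The shifts come before the barriers. The same functional without its correction term is taken at the start: in electronic energy in the gas phase, the change from B3LYP-D3(BJ)/def2-SVP to B3LYP/def2-SVP//B3LYP-D3(BJ)/def2-SVP raises the barrier, counted from the separated molecules, by 8.7 kcal/mol. Next in line stand the two range-separated levels with the triple-zeta basis. For one of them, in electronic energy in the gas phase, the change from B3LYP-D3(BJ)/def2-SVP to ωB97M-V/def2-TZVP//B3LYP-D3(BJ)/def2-SVP raises the barrier, counted from the separated molecules, by 7.3 kcal/mol. For the other, in electronic energy in the gas phase, the change from B3LYP-D3(BJ)/def2-SVP to ωB97X-D/def2-TZVP//B3LYP-D3(BJ)/def2-SVP raises the barrier, counted from the separated molecules, by 7.7 kcal/mol.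

The barriers themselves are taken in the same order of levels: with the saddle point and the minima on both sides kept as optimised at B3LYP-D3(BJ)/def2-SVP, the barrier in electronic energy above the separated molecules in the gas phase comes to 8.9 kcal/mol at B3LYP-D3(BJ)/def2-SVP, 17.5 kcal/mol at B3LYP/def2-SVP, 16.2 kcal/mol at ωB97M-V/def2-TZVP and 16.5 kcal/mol at ωB97X-D/def2-TZVP.

What remains is the energy of the whole step, from the two separate reactants to the cyclohexene. At the geometry's own level the calculation yields a reaction energy of -51.0 kcal/mol in electronic energy between the separate, relaxed molecules of the two sides at B3LYP-D3(BJ)/def2-SVP in the gas phase. Leaving out the correction term leads to a reaction energy of -43.7 kcal/mol in electronic energy between the separate, relaxed molecules of the two sides at B3LYP/def2-SVP//B3LYP-D3(BJ)/def2-SVP in the gas phase. Then comes a reaction energy of -50.8 kcal/mol in electronic energy between the separate, relaxed molecules of the two sides at ωB97M-V/def2-TZVP//B3LYP-D3(BJ)/def2-SVP in the gas phase. The series closes with a reaction energy of -50.6 kcal/mol in electronic energy between the separate, relaxed molecules of the two sides at ωB97X-D/def2-TZVP//B3LYP-D3(BJ)/def2-SVP in the gas phase.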